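In `Fc1c(F)c(F)c(/[CH:2]=[CH:4]/[CH2:7][B:5](Cl)Cl)c(F)c1F>>Fc1c(F)c(F)c([C@H:2]([CH:4]=[CH2:7])[B:5](Cl)Cl)c(F)c1F`, one bond has to be made, B5-C2, and one has to be broken, B5-C7. The boron atom with its two chlorines leaves C7, the end of the chain, and arrives at C2, the carbon that carries the pentafluorophenyl ring. That is not all the drawing demands. The double bond has to move as well: C4-C2 drops to a single bond, and C7-C4 rises to a double bond. So C7 ends as a terminal methylene, and C2 ends bearing hydrogen, boron, the ring and a new vinyl group. The step drawn here, read from left to right, is a 1,3-borotropic shift of an allylboron compound.

A sceptic asks next where the structures come from. The saddle point and the minima on both sides were optimised at B3LYP-D3(BJ)/def2-SVP, and every other level here is a single point on those geometries. Three things remain open. How high is the barrier? What reaction energy separates the two ends? How far does each answer depend on the level?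

What follows is electronic energy at B3LYP-D3(BJ)/def2-SVP in the gas phase, with each barrier counted from the reactant at its lowest located minimum, wherever nothing else is named. Start with the level that found the geometry: the calculation has a barrier of 26.7 kcal/mol in electronic energy above the reactant at its lowest located minimum at B3LYP-D3(BJ)/def2-SVP in the gas phase. What becomes of that figure when the energy is taken anew on the same structures? One single point yields a barrier of 22.0 kcal/mol in electronic energy above the reactant at its lowest located minimum at M06-2X/6-311+G(d,p)//B3LYP-D3(BJ)/def2-SVP in the gas phase. The second single point brings a barrier of 22.8 kcal/mol in electronic energy above the reactant at its lowest located minimum at PBE0-D3(BJ)/def2-TZVP//B3LYP-D3(BJ)/def2-SVP in the gas phase.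

The two ends of the step need the same scrutiny. The geometry's own level provides a reaction energy of 4.8 kcal/mol in electronic energy between the reactant and the product, each at its lowest located minimum at B3LYP-D3(BJ)/def2-SVP in the gas phase. From the first single point comes a reaction energy of 3.6 kcal/mol in electronic energy between the reactant and the product, each at its lowest located minimum at M06-2X/6-311+G(d,p)//B3LYP-D3(BJ)/def2-SVP in the gas phase. From the second comes a reaction energy of 5.5 kcal/mol in electronic energy between the reactant and the product, each at its lowest located minimum at PBE0-D3(BJ)/def2-TZVP//B3LYP-D3(BJ)/def2-SVP in the gas phase.

One question remains for the barrier: what is the size and direction of each shift against the geometry's own level, taken one level at a time? In electronic energy in the gas phase, the change from B3LYP-D3(BJ)/def2-SVP to M06-2X/6-311+G(d,p)//B3LYP-D3(BJ)/def2-SVP lowers the barrier, counted from the reactant at its lowest located minimum, by 4.7 kcal/mol. For the remaining single point, in electronic energy in the gas phase, the change from B3LYP-D3(BJ)/def2-SVP to PBE0-D3(BJ)/def2-TZVP//B3LYP-D3(BJ)/def2-SVP lowers the barrier, counted from the reactant at its lowest located minimum, by 3.9 kcal/mol.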